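`CC[N+:9](=[CH2:4])[O-:6].CO/[CH:1]=[CH:7]/C>>CC[N:9]1[CH2:4][C@H:1](OC)[C@@H:7](C)[O:6]1`

`CC[N+:9](=[CH2:4])[O-:6].C/[CH:7]=[CH:1]/CO>>CC[N:9]1[CH2:4][C@@H:1](CO)[C@H:7](C)[O:6]1`

As drawn, from left to right, either reaction is a 1,3-dipolar cycloaddition of a nitrone to an alkene.

Single change between the two structures: C1 of the alkene carries a methoxy group in the methoxy member and a hydroxymethyl group in the hydroxymethyl member. Note that C1 is itself a reacting atom: the changed group sits directly on a carbon that takes on a new bond. In the methoxy member the group's oxygen is bonded to C1; in the hydroxymethyl member a methylene carbon is bonded to C1, and the hydroxyl oxygen hangs one bond out from that carbon. Everything else is shared. The nitrone is the same in both: a methylene end C4 double-bonded to N9, which bears the ethyl group and a formal plus charge, and O6 on N9 with a formal minus charge. The alkene is drawn trans in both, with a methyl group on C7. Two bonds form: C4-C1 and O6-C7. No drawn bond breaks. C4-N9 drops to a single bond, and C1-C7 drops to a single bond. Each product is a neutral five-membered ring running N9, C4, C1, C7, O6 and closing back on N9, with the ethyl group on N9, the methyl group on C7 and the changed group on C1; C1 and C7 are stereocentres.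

The numbers compared are barriers at B3LYP-D3(BJ)/def2-SVP in the gas phase; no structure is optimised anew for the other kind of energy: geometries and harmonic frequencies are those of B3LYP-D3(BJ)/def2-SVP; gaps of 1.0 kcal/mol or less are left uncalled; the zero of both barriers is the separated molecules; for the free energies every molecule counts as an ideal gas at 1 atm and 298.15 K; at the saddle point the two molecules move as one: of two molecules' translation and rotation only one molecule's is left, and the free energy counts that loss where the electronic energy does not. In electronic energy one finds a barrier of 15.4 kcal/mol for the methoxy member and of 9.3 kcal/mol for the hydroxymethyl member; between the two lies a gap of 6.1 kcal/mol, the hydroxymethyl member being the lower. For the methoxy member the barrier in free energy is 29.1 kcal/mol, for the hydroxymethyl member it is 23.9 kcal/mol; the gap is 5.2 kcal/mol, and the lower barrier is the hydroxymethyl member's. The change from electronic energy to free energy moves the methoxy member's barrier by +13.7 kcal/mol and the hydroxymethyl member's by +14.6 kcal/mol; the hydroxymethyl member's barrier less the methoxy member's makes a gap of -6.1 kcal/mol before the change and of -5.2 kcal/mol after, a move of 0.9 kcal/mol. Over 211 counted pairs, made of 286 reactions of this class, 14.6 kcal/mol is the median size of a barrier's move and 0.5 kcal/mol that of a gap's; eight of ten gaps move by 0.8 kcal/mol or less; 136 of the pairs have a gap that is called in electronic energy: in free energy the order is kept in 116 of these, turned round in none and too close to call in 20; this pair is one of those counted. When a further pair of the class is taken up, the gap in free energy is usually found within 0.8 kcal/mol of the gap in electronic energy; against a gap's 0.5 kcal/mol, a barrier's own median move is 14.6 kcal/mol: twice as much or more; what is counted is what the change of the kind of energy does to a pair's gap, not the error of the harmonic treatment. This pair's gap moves by 0.9 kcal/mol, beyond the allowance of 0.8 kcal/mol; the pair's order holds: the hydroxymethyl member has the lower barrier in electronic energy and in free energy.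

How often such an estimate holds was counted on some computed cases of the class; for further cases it may hold less often.

The members are compared by their endo transition states, and the exo ones are left out. Endo and exo go by the alkene's methyl group here, and not by the group that is varied.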